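`CC(=O)O[C@:6]1(C)[CH2:3][CH:8]=[N:1]1>>CC(=O)O/[C:6](C)=[N:1]/[CH:8]=[CH2:3]`

`C[C@:6]1(c2ccc(Cl)cc2)[CH2:3][CH:8]=[N:1]1>>C/[C:6](c1ccc(Cl)cc1)=[N:1]\[CH:8]=[CH2:3]`

The two reactions shown share their class: either one, taken from left to right as drawn, is a four-electron ring opening of a 1-azetine.

The one change between the two structures is the group on C6: an acetoxy group, bound through its single-bonded oxygen, in the acetoxy member, and a 4-chlorophenyl group, bound through a ring carbon, in the 4-chlorophenyl member. On the left-hand side of each reaction stands a four-membered ring of three carbon atoms and one nitrogen atom. Around this ring the atoms run C6, C3, C8, N1 and back to C6, with a double bond between C8 and N1. On the right-hand side the four-membered ring is gone, and an open chain stands in its place, with its atoms in the sequence C3, C8, N1, C6. In both members C3-C6 breaks. C3-C8 rises to a double bond, and N1-C6 rises to a double bond. C8-N1 drops to a single bond. The changed group sits directly on an atom whose bonds change, on both sides: on the left-hand side on C6 as a ring atom, at one end of the bond that breaks, and on the right-hand side on C6 as the carbon of the double bond to N1.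

The level B3LYP-D3(BJ)/def2-SVP and the gas phase are common to the four reaction energies; lower means further towards the negative; at 1.0 kcal/mol or less apart, two reaction energies are too close to call; one definition serves both members: right-hand side less left-hand side, taken between the reactant and the product, each at its lowest located minimum; neither kind of energy has structures of its own: structures and harmonic frequencies are those of B3LYP-D3(BJ)/def2-SVP; in the free energies the temperature is 298.15 K and each molecule is an ideal gas at 1 atm. The acetoxy member's reaction energy in electronic energy amounts to -10.4 kcal/mol, the 4-chlorophenyl member's to -12.6 kcal/mol; the two differ by 2.2 kcal/mol, with the 4-chlorophenyl member the lower. In free energy the acetoxy member shows a reaction energy of -13.3 kcal/mol, the 4-chlorophenyl member one of -14.3 kcal/mol; neither is named as the lower, since 1.0 kcal/mol is too close to call. The 4-chlorophenyl member's reaction energy less the acetoxy member's equals the energy of an exchange on paper, in which the 4-chlorophenyl member's reaction runs forwards and the acetoxy member's backwards. The acetoxy member's reaction energy shifts by -2.9 kcal/mol between electronic energy and free energy; the 4-chlorophenyl member's shifts by -1.7 kcal/mol; the difference between the two changes by 1.2 kcal/mol, from -2.2 kcal/mol to -1.0 kcal/mol. For this class the count runs over 313 pairs, which draw on 264 reactions: 0.4 kcal/mol is the median size of a difference's change, 1.5 kcal/mol that of a reaction energy's shift; in eight pairs out of ten the change is 1.0 kcal/mol or less; 232 pairs can be ranked in electronic energy, and in free energy the ranking is unchanged in 198, reversed in none and lost, as too close, in 34; this pair was itself counted. On a further pair from this class, the difference in electronic energy serves as the estimate in free energy, to within 1.0 kcal/mol eight times out of ten; in 198 of the 232 ranked pairs the lower member stays the same; single reaction energies are shifted at least twice as much, 1.5 kcal/mol against 0.4 kcal/mol in the median; agreement between the two settings is counted; the accuracy of the harmonic treatment is a separate matter. For this pair the rule is off by 1.2 kcal/mol, a miss outside the 1.0 kcal/mol that covers eight pairs in ten; the ranking that can be given in electronic energy, with the 4-chlorophenyl member lower, is too close to call in free energy.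

How often such an estimate holds was counted on some computed cases of the class; for further cases it may hold less often.

On the same geometries the more reliable ωB97M-V/def2-TZVP gives electronic reaction energies of -4.7 kcal/mol for the acetoxy member and -5.4 kcal/mol for the 4-chlorophenyl member. By those values the two reaction energies are too close to rank.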